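`CC(C)(C=O)[C:8]#[CH:5].C[S:1][OH:6]`

Reading the drawing first: C5 is the alkyne end and carries one hydrogen, and its neighbour C8 carries a quaternary carbon with two methyl groups and an aldehyde group on it. On the other molecule, S1 carries a methyl group and O6, and O6 carries H6. The whole step as drawn: `CC(C)(C=O)[C:8]#[CH:5].C[S:1][OH:6]>>CC(C)(C=O)/[CH:8]=[CH:5]/[S@@:1](C)=[O:6]`. As drawn, from left to right, this step is a syn addition of a sulfenic acid to an alkyne over five centres, giving the vinyl sulfoxide.

The two molecules, then, are a terminal alkyne that also holds an aldehyde, and methanesulfenic acid, whose hydroxyl hydrogen is H6. Three bonds are drawn as forming or breaking, all in the same step. O6-H6 breaks, and H6 goes to the internal alkyne carbon, where C8-H6 forms. At the terminal alkyne carbon, C5-S1 forms. Each carbon of the triple bond takes one new partner. In the product, C8-C5 is a double bond with one hydrogen on each carbon, and S1, now a stereocentre, bears the methyl group, O6 and C5. O6, with no hydrogen left, is the sulfoxide oxygen, and S1-O6 has gone from a single to a double bond as drawn.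

In this class two molecules meet at the saddle point; level, geometries and harmonic frequencies: B3LYP-D3(BJ)/def2-SVP; ideal gases, 298.15 K, 1 atm each; barriers count from the separated molecules. The Gibbs free energy of activation is the electronic barrier plus the changes in zero-point energy and thermal enthalpy, plus the entropy term, which is minus the temperature times the change in entropy. On this step a correction of +10.7 kcal/mol links the electronic barrier, 7.7 kcal/mol, to the barrier in free energy, 18.4 kcal/mol. The entropy term alone comes to +12.5 kcal/mol: at the saddle point two molecules move as one unit, and free motion has turned into vibration. Four in five corrections among 338 counted steps of this class fall between +9.4 kcal/mol and +12.2 kcal/mol; the median is +10.7 kcal/mol; the step told here lies inside that range. A margin of 1.5 kcal/mol around the electronic barrier plus 10.7 kcal/mol took in at least four in five of these steps: keep it for a further step. On this step the rule predicts 18.4 kcal/mol, the calculation finds 18.4 kcal/mol, 0.0 kcal/mol away, inside the margin.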